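Take a forecaster who had the structures in front of it and nothing else. What could it see? The reaction as drawn, the bonds that change, the level and the medium. What could it not see? Any number of the calculation.

You start from the same drawing: `CC(C)/[CH:8]=[S+:4]/[O-:6].C[C:2](C=O)=[CH2:3]>>CC(C)[C@H:8]1[S:4][O:6][C@:2](C)(C=O)[CH2:3]1`. As drawn, from left to right, this step is a 1,3-dipolar cycloaddition of a sulfine (a thiocarbonyl oxide) to an alkene. Partner A is `CC(C)/[CH:8]=[S+:4]/[O-:6]`, which bears S4, O6 and C8, and partner B is `[CH2:3]=[C:2](C)C=O`, which bears C2 and C3.

Read the drawing with me. In partner A, C8 carries an isopropyl group and one hydrogen and is double-bonded to S4. S4 is bound to O6, with a formal positive charge on S4 and a formal negative charge on O6. In partner B, C2 carries a methyl group and a formyl group and is double-bonded to C3, a methylene end. What has to happen? Two bonds form, C8-C3 and O6-C2. C8-S4 drops to a single bond, and so does C3-C2. The product has a ring of five atoms, with C8, S4, O6, C2 and C3 in that order around it. The transition state in question is the exo one, with the carbonyl of the formyl group s-cis to the C3-C2 double bond.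

Now follow the forecaster. It reasoned that C8 should be the nucleophilic end of the dipole. The forecaster argued that the aldehyde on C2 would make C3 the electrophilic site of the alkene. The forecaster expected C8-C3 to carry the bonding at the transition state, much as in the opening of a conjugate addition. The forecaster expected O6-C2 to lag, with O6 closing onto a carbon that bears the methyl and formyl groups. What lengths did that suggest? The forecaster guessed one distance for C8-C3 and a longer one for O6-C2. And the barrier? The forecaster judged it from a reactive polarised dipole meeting an electron-poor alkene. It guessed one figure for the electronic barrier above the separated molecules. The forecaster concluded that the transition state would be early, since both forming bonds should still be long and the partners should be only mildly distorted.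

Now turn to the calculation, and begin with the geometry. The optimised saddle point has a C8-C3 distance of 2.08 Å at the transition state. The forecast of 2.20 Å for C8-C3 is 0.12 Å longer than the calculated value and counts as a hit. On the oxygen side the same structure has an O6-C2 distance of 2.46 Å. The forecast of 2.50 Å for O6-C2 is 0.04 Å longer than the calculated value and counts as a hit. Compare the product end of the path, with a C8-C3 distance of 1.55 Å at the product end of the path and an O6-C2 distance of 1.43 Å.

Distances alone leave you asking how much bonding is there. By bond order is meant the Wiberg bond order in the IAO basis, by charge the IAO charge, at B3LYP-D3(BJ)/def2-SVP. The two new contacts come to C8-C3 with a bond order of 0.46 at the transition state and O6-C2 with a bond order of 0.19. Among the bonds that the partners bring along, the saddle point has C8-S4 with a bond order of 1.27, C3-C2 with a bond order of 1.45 and S4-O6 with a bond order of 1.17. What about the charge on the carbon terminus of partner A? You go from C8 with a charge of -0.34 e at the reactant end of the path to C8 with a charge of -0.26 e at the transition state.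

How far along is the transition state, then? C8-C3 stands at 46% of its change in bond order, and O6-C2 stands at 20% of its change in bond order. The two forming bonds have made 33% of their change in bond order on average. The blind forecast that the transition state would be early holds: the transition state is early.

What does the motion over the saddle point look like? The calculation has a single imaginary frequency of 341i cm-1, and of the stretching of the two forming bonds in the imaginary mode, C8-C3 makes up 82%. Along the path the bonds change in one stage.

That brings you to the energies. Barriers are counted from the separated molecules; unless something else is named they are given in electronic energy, in the gas phase, at B3LYP-D3(BJ)/def2-TZVP//B3LYP-D3(BJ)/def2-SVP. The step as a whole comes with a reaction energy in electronic energy between the separate, relaxed molecules of the two sides at B3LYP-D3(BJ)/def2-TZVP//B3LYP-D3(BJ)/def2-SVP in the gas phase that comes to -24.6 kcal/mol. Which pair of frontier orbitals lies closer? The gap from the HOMO of partner B to the LUMO of partner A at B3LYP-D3(BJ)/def2-SVP, 5.2 eV, is larger than the gap from the HOMO of partner A to the LUMO of partner B at B3LYP-D3(BJ)/def2-SVP, 4.8 eV. And what does it cost to bend the partners into the saddle-point geometry? The electronic distortion energy of partner B at B3LYP-D3(BJ)/def2-SVP in the gas phase, 10.7 kcal/mol, is smaller than that of partner A, 13.0 kcal/mol. The 13.0 kcal/mol of electronic energy to distort partner A, the 10.7 kcal/mol of electronic energy to distort partner B and the electronic interaction energy of -19.8 kcal/mol between them add up to the barrier of 3.9 kcal/mol in electronic energy above the separated molecules at B3LYP-D3(BJ)/def2-SVP in the gas phase.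

How high is the barrier, then, across the methods tried? The barrier in electronic energy above the separated molecules in the gas phase, always with the saddle point and the minima on both sides as optimised at B3LYP-D3(BJ)/def2-SVP, comes to 3.9 kcal/mol at B3LYP-D3(BJ)/def2-SVP, 7.6 kcal/mol at M06-2X/6-31G(d), 12.3 kcal/mol at ωB97X-D/6-311+G(d,p), 17.9 kcal/mol at ωB97X-D/def2-TZVP and 13.0 kcal/mol at B3LYP-D3(BJ)/def2-TZVP. The blind forecast of 13.0 kcal/mol for the barrier in electronic energy above the separated molecules at B3LYP-D3(BJ)/def2-TZVP//B3LYP-D3(BJ)/def2-SVP in the gas phase is exactly the calculated value and counts as a hit. With the geometries unchanged, a better level, ωB97M-V/def2-TZVP, gives this step a barrier of 15.7 kcal/mol and a reaction energy of -35.5 kcal/mol.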